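`C[C@H:2]1[C:5](=O)[CH:9]=[C:6]1Cl`

Around the reacting atoms, as drawn: C2 carries a methyl group and one hydrogen, C5 a doubly bonded oxygen, C9 one hydrogen, C6 a chlorine. The reaction: `C[C@H:2]1[C:5](=O)[CH:9]=[C:6]1Cl>>C/[CH:2]=[C:6](\Cl)[CH:9]=[C:5]=O`. The step drawn here, read from left to right, is an electrocyclic ring opening of a cyclobutenone to a vinylketene.

The reactant, `C[C@H:2]1[C:5](=O)[CH:9]=[C:6]1Cl`, is a four-membered ring made of carbon alone, with C2, C5, C9 and C6 in that order around it. C2 is the one saturated ring carbon and the one stereocentre, drawn with a defined configuration. It sits between the ketone carbon C5 and the chlorine-bearing C6. The ring's one carbon-carbon double bond runs between C9 and C6, and C5 is joined to C9 by a single bond. The methyl group and the chlorine both lie outside the ring. Their bonds to C2 and C6 stand unchanged on both sides of the arrow, and so does the carbon-oxygen double bond at C5.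

Now the bond changes. C5-C2 breaks, and with it the ring is lost. C5-C9 rises to a double bond. C6-C2 rises to a double bond. C9-C6 drops to a single bond. No new connection between atoms appears anywhere, and the four carbons stay linked as an open chain running C2, C6, C9, C5.

What is new in the product, `C/[CH:2]=[C:6](\Cl)[CH:9]=[C:5]=O`, is the cumulated carbon-carbon-oxygen unit centred at C5 and the alkene between C2 and C6, drawn with the methyl group on C2 and the chlorine on C6 on the same side. C2 is no longer a stereocentre.

Electronic energies in the gas phase, barriers from the reactant at its lowest located minimum; both levels on geometries from B3LYP-D3(BJ)/def2-SVP. -0.2 kcal/mol: by so much this step's barrier moves from B3LYP/def2-SVP, 23.0 kcal/mol, to B3LYP-D3(BJ)/def2-SVP, 22.8 kcal/mol. In its class, 578 steps computed alike, the same change comes to -0.5 kcal/mol in the median and to between -1.3 kcal/mol and +0.1 kcal/mol in eight of ten: this step lies inside that span. The class's median move, -0.5 kcal/mol, is small: what counts on a next step of this class computed alike is the allowance: the barrier at B3LYP/def2-SVP with the median added came within 0.8 kcal/mol of the barrier at B3LYP-D3(BJ)/def2-SVP in eight of ten or more of these steps. For this step the sum is 22.5 kcal/mol and the barrier at B3LYP-D3(BJ)/def2-SVP 22.8 kcal/mol: 0.3 kcal/mol apart, within the allowance.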